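The six-membered ring of `c1n[cH:9][n:6][n:8][cH:1]1` holds three nitrogen atoms, and two of them, N6 and N8, are bonded to each other. C1 and C9 each carry a hydrogen and stand opposite each other across this ring, with two atoms on either side: N8 and N6 on one, the third nitrogen and the remaining carbon on the other. C1 sits next to N8 and that remaining carbon; C9 sits next to N6 and the third nitrogen. In `c1cncc([C:3]#[CH:5])c1` a triple bond joins C3 to C5. C3 bears a pyridine ring, attached through a carbon that is separated from the ring nitrogen by one other carbon, and C5 bears a hydrogen. All atoms are uncharged as drawn. The reaction as drawn is `c1n[cH:9][n:6][n:8][cH:1]1.c1cncc([C:3]#[CH:5])c1>>c1cncc(-[c:3]2[cH:1]cn[cH:9][cH:5]2)c1.[N:8]#[N:6]`. Read from the drawing, C1-C3 and C9-C5 form and C1-N8 and N6-C9 break. The atoms C3, C1, C9 and C5 end in a new pyridine ring, whose nitrogen stands opposite C3, and N8 and N6 leave as a molecule of dinitrogen, joined by a triple bond.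

The step drawn here, read from left to right, is a Diels-Alder reaction of a triazine or pyridazine with an alkyne in which dinitrogen leaves in the same kinetic step. From the saddle point the path followed at this level leads down to the aromatic ring and dinitrogen and passes the bicyclic adduct's geometry without stopping at a minimum.

Four bonds are to be followed along the path, two that form and two that break. Bond orders are Wiberg bond orders in the IAO basis and charges are IAO charges. What follows is electronic energy at B3LYP-D3(BJ)/def2-SVP in the gas phase, with each barrier counted from the complex of the two partners, wherever nothing else is named. The pairs to look at are C1 with C3 and C9 with C5, the atoms of the new bonds, beside C1-N8 and N6-C9. 1% into the stretch of the path in which the bonds change, the electronic energy at B3LYP-D3(BJ)/def2-SVP in the gas phase stands at 17.6 kcal/mol above the complex of the two partners; C1-C3 is 2.60 Å long (bond order 0.07), C9-C5 is 2.40 Å long (0.11), C1-N8 is 1.34 Å long (1.44), N6-C9 is 1.35 Å long (1.39).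

Where does the transition state lie? The transition state comes at 16% of the stretch of the path in which the bonds change. How far have the four bonds come there? At the transition state the four forming and breaking bonds stand, on average, at 20% of their change in bond order; under 40% counts as early and over 60% as late, so it is early; the per cent of the stretch measures something else, the place on the way. How do the forming and breaking bonds compare at that point? At the transition state, C9-C5 is further along than C1-N8, and C1-C3 and N6-C9 are about equally far along at the transition state. How high does the transition state stand? The calculation gives it a barrier of 26.7 kcal/mol in electronic energy above the complex of the two partners at B3LYP-D3(BJ)/def2-SVP in the gas phase. Beside it stands a barrier of 28.4 kcal/mol in electronic energy above the complex of the two partners at ωB97M-V/def2-TZVP//B3LYP-D3(BJ)/def2-SVP in the gas phase.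

Do the four bonds change together or one after the other? Along the path C1-C3 changes before C1-N8, and along the path N6-C9 lags behind C9-C5. Along the path N6-C9 and C1-N8 change together. By bond, C9-C5 has made half of its change by 25% of the stretch of the path in which the bonds change, and C1-C3 has made half of its change by 33% of that stretch. C1-N8 has made half of its change by 68% of that stretch, and N6-C9 has made half of its change by 67% of that stretch. The path runs in two stages through a single transition state, with no minimum between them.

Attention now turns to N8 and N6, the two atoms that leave as dinitrogen, and to the ring atoms C1 and C9 that they are bonded to. 99% into the stretch of the path in which the bonds change, the electronic energy at B3LYP-D3(BJ)/def2-SVP in the gas phase stands at 62.9 kcal/mol below the complex of the two partners; C1-C3 is 1.41 Å long (bond order 1.33), C9-C5 is 1.41 Å long (1.35), C1-N8 is 2.31 Å long (0.09), N6-C9 is 2.31 Å long (0.09). The point at 99% of that stretch is not the path's end: its energy stands 32.2 kcal/mol above the minimum at the product end of the path. The step comes out with a -95.1 kcal/mol reaction energy in electronic energy between the minima at the two ends of the path at B3LYP-D3(BJ)/def2-SVP in the gas phase.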